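`Clc1ccc([N:7]=[N+:8]=[N-:6])cc1.FC(F)(F)[C:2]#[C:3]C(F)(F)F`

Note to self on this one, so I can rebuild it from the drawing alone. N7 carries a para-chlorophenyl ring, N8 is the middle nitrogen with the formal plus charge, and N6 is the terminal nitrogen with the formal minus charge. On the other partner, C2 and C3 are the two ends of the triple bond, and each of them bears a trifluoromethyl group. The reaction as drawn:

`Clc1ccc([N:7]=[N+:8]=[N-:6])cc1.FC(F)(F)[C:2]#[C:3]C(F)(F)F>>FC(F)(F)[c:2]1[n:7](-c2ccc(Cl)cc2)[n:8][n:6][c:3]1C(F)(F)F`

Reading the two sides against each other, N7-C2 forms and N6-C3 forms, and those are the two new bonds. The aryl ring stays on N7, and each carbon keeps its trifluoromethyl group.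

The step drawn here, read from left to right, is a 1,3-dipolar cycloaddition of an azide to an alkyne.

The saddle point and the minima on both sides were optimised at B3LYP-D3(BJ)/def2-SVP. Every other level in these notes is a single point on those optimised structures. What is open? How high is the saddle point above the separated azide and alkyne? How much energy separates the two sides of the step? And what becomes of each number when the level changes?

The setting, unless another is named: electronic energy, B3LYP-D3(BJ)/def2-SVP, the gas phase, with a barrier measured from the separated molecules.

The geometry's own level gives a barrier of 8.3 kcal/mol above the separated molecules, in electronic energy at B3LYP-D3(BJ)/def2-SVP in the gas phase. For the two ends of the step, the same calculation has a reaction energy of -75.8 kcal/mol between the separate, relaxed molecules of the two sides, in electronic energy at B3LYP-D3(BJ)/def2-SVP in the gas phase.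

Now the single points, taking one functional and then the other. The first of them gives a barrier of 11.4 kcal/mol above the separated molecules, in electronic energy at M06-2X/6-31G(d)//B3LYP-D3(BJ)/def2-SVP in the gas phase. Set against B3LYP-D3(BJ)/def2-SVP, M06-2X/6-31G(d)//B3LYP-D3(BJ)/def2-SVP raises the barrier, counted from the separated molecules, by 3.1 kcal/mol; both barriers are in electronic energy in the gas phase. For the two ends of the step, this single point has a reaction energy of -82.3 kcal/mol between the separate, relaxed molecules of the two sides, in electronic energy at M06-2X/6-31G(d)//B3LYP-D3(BJ)/def2-SVP in the gas phase.

Next comes the same functional with another basis set. Here the step has a barrier of 16.6 kcal/mol above the separated molecules, in electronic energy at M06-2X/def2-TZVP//B3LYP-D3(BJ)/def2-SVP in the gas phase. Set against B3LYP-D3(BJ)/def2-SVP, M06-2X/def2-TZVP//B3LYP-D3(BJ)/def2-SVP raises the barrier, counted from the separated molecules, by 8.3 kcal/mol; both barriers are in electronic energy in the gas phase. The two ends of the step stand at a reaction energy of -72.7 kcal/mol between the separate, relaxed molecules of the two sides, in electronic energy at M06-2X/def2-TZVP//B3LYP-D3(BJ)/def2-SVP in the gas phase.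

The remaining entry is a different functional with its own basis set. Its single point gives a barrier of 14.0 kcal/mol above the separated molecules, in electronic energy at ωB97X-D/6-311+G(d,p)//B3LYP-D3(BJ)/def2-SVP in the gas phase. Set against B3LYP-D3(BJ)/def2-SVP, ωB97X-D/6-311+G(d,p)//B3LYP-D3(BJ)/def2-SVP raises the barrier, counted from the separated molecules, by 5.7 kcal/mol; both barriers are in electronic energy in the gas phase. For the two ends of the step, the last value to note down is a reaction energy of -76.8 kcal/mol between the separate, relaxed molecules of the two sides, in electronic energy at ωB97X-D/6-311+G(d,p)//B3LYP-D3(BJ)/def2-SVP in the gas phase.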